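Question: for `C1[N:9]([CH:1]2[CH2:8][CH2:4]2)[CH2:5]1>>[CH3:8][CH:1]=[CH2:4].C1[N:9]=[CH:5]1`, how high is the barrier, how long are C1-N9 and C8-C4 at the saddle point, and where between the two sides does the transition state lie?

The forecaster thought at once of a fragmentation through a single ring of six reacting atoms. The drawn structures give the bookkeeping. In the reactant `[CH2:4]1[CH2:8][CH:1]1[N:9]1C[CH2:5]1` the nitrogen N9 of one three-membered ring carries C1 of the other, and C5 next to N9 bears H5. On the product side stand `[CH2:4]=[CH:1][CH3:8]` and `[CH:5]1=[N:9]C1`. Between the two pictures C5-H5 breaks and C8-H5 forms. C1-N9 breaks, and C8-C4 breaks as well. N9-C5 rises to a double bond, and C4-C1 rises to a double bond.

The forecaster reasoned that the two small rings would resist the shape that the six-atom array needs, and it expected this to add to the cost. The forecaster argued that opening the carbon ring and help from the nitrogen lone pair should give some of that cost back. From this balance it expected a barrier that would leave the reactant stable at ordinary temperatures. The forecaster assumed that the electron flow around the ring couples the two breaking bonds between heavy atoms, so they should stretch to a like extent. For C1-N9 it expected a marked stretch, helped by the lone pair and by the growing double bond next to it. For C8-C4 it expected much the same length. The forecaster judged that the cyclic imine would be a costly product, so the transition state should be central.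

The energies at ωB97X-D3/def2-TZVP are enthalpies in the gas phase, each side as the set optimised it, the molecules of a side together as one complex: the energies and the saddle point come from the data set of Grambow, Pattanaik and Green, which checked that the motion of the imaginary mode fits the bonds that change and reports no path followed down from the saddle point. Ours, at B3LYP-D3(BJ)/def2-SVP on the set's geometries, are the bond orders (Wiberg, IAO basis), the IAO charges and any energy named at that level.

The geometry comes next. The calculation gives C1-N9 at 1.43 Å in the reactant and C8-C4 at 1.50 Å. The saddle point shows 1.40 Å for C8-H5 and 1.31 Å for C5-H5 and 1.83 Å for C1-N9 and 2.23 Å for C8-C4 at the transition state. On the migrating hydrogen: C8-H5 at the transition state, 1.40 Å, is longer than C5-H5, 1.31 Å. The mode that belongs to this structure has a single imaginary frequency of 1306i cm-1.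

The bond orders tell how much of each bond is present in that one picture. For the two bonds between heavy atoms: the bond order of C1-N9 at the transition state, 0.54, is larger than that of C8-C4, 0.34. The two bonds that gain double-bond character show a bond order of 1.24 for N9-C5 at the transition state and a bond order of 1.42 for C4-C1. Counted as shares of the whole change: C8-H5, C5-H5 and C1-N9 are about equally far along at the transition state, and C8-C4 has made 66% of its change in bond order at the transition state. Over all four: the four forming and breaking bonds have made 52% of their change in bond order on average.

Now the energies. The calculation gives a barrier of 89.9 kcal/mol above the reactant. For the balance between the two sides it gives a 19.6 kcal/mol reaction energy. For the back reaction it gives a reverse barrier of 70.2 kcal/mol above the products' complex.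

The verdicts, item by item. On the bond between the two rings: the blind forecast of 2.00 Å for C1-N9 at the transition state came out 0.17 Å too long. On the bond of the carbon ring: the forecast of 2.05 Å for C8-C4 came out 0.18 Å too short. On the place of the saddle point: the blind forecast that the transition state would be central holds: the saddle point is central. On the height: the blind forecast of 50.0 kcal/mol for the barrier came out 39.9 kcal/mol too low.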